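The forecaster could see the structures, the bonds that change and what was asked, and it could see no number of the calculation. The step as drawn is `c1cc(-c2n(c3cc(c(cc3[c:8]2[Cl:5])C#N)C#N)C)sc1.C[S-:9]>>n1(C)c([c:8](c2c1cc(c(C#N)c2)C#N)[S:9]C)-c1cccs1.[Cl-:5]`. In the substrate, C8 stands in the five-membered ring and carries the chlorine, beside the ring carbon that bears the thienyl group. Two cyano groups sit on the six-membered ring, and the ring nitrogen carries a methyl group. C8-S9 forms and C8-Cl5 breaks. The change drawn is an attack by an anion at an aromatic carbon that bears a halogen.

How high should the barrier be? The forecaster reasoned that addition at C8 would place the negative charge mainly on the neighbouring carbon bearing the thienyl group. It argued that the two cyano groups would help through induction and would give no ideal sink for that charge. The forecaster judged the thiolate to be a soft anion that should attack with limited force. It expected ion-dipole attraction between the partners to raise the barrier measured from them. Disturbing the five-membered ring should add a further cost.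

What should the transition state look like? The forecaster expected one concerted displacement with no addition intermediate of any depth. It reasoned that a poorly stabilised addition structure would put the saddle point near the centre of the displacement. It expected C8-S9 to be fairly advanced at that point. The carbon-chlorine bond should be stretched well beyond its normal length.

What kind of numbers answer these questions? The source of both geometries and energies is OrbMol v2, a neural network potential. Counting starts at the complex of both partners, in gas-phase free energy (1 atm, 298 K, Grimme's treatment of low modes), unless noted.

Now the height of the barrier. The climb comes out as a barrier of 22.7 kcal/mol. The blind forecast of 22.0 kcal/mol for the barrier turned out 0.7 kcal/mol too low. For the step as a whole, the calculation reports a -34.7 kcal/mol reaction energy from the first minimum to the last, where the products stay together as one complex. The path started from a single initial conformer.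

Next comes the look of the transition state. Charges and Wiberg bond orders were computed with GFN2-xTB.

The bond to sulfur is the first question here. In the calculation, the reference for this bond is C8-S9 measuring 1.75 Å at the product end. The optimised structure has a C8-S9 bond order of 0.50 at the saddle point and C8-S9 measuring 2.20 Å in the transition structure. The forecast of 2.10 Å for C8-S9 lay 0.10 Å too short.

The bond to chlorine remains. The calculation begins from C8-Cl5 measuring 1.72 Å at the path's reactant end. The optimised structure shows a C8-Cl5 bond order of 0.90 at the transition state and C8-Cl5 measuring 1.80 Å at the saddle point. The forecast of 2.15 Å for C8-Cl5 proved 0.35 Å too long. The potential mimics ωB97M-V/def2-TZVPD. To match DFT on steps of this kind, the energy of the saddle point was lowered by three tenths of a kcal/mol.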